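Study notes on one step, azide plus alkyne. Bonds to make in `CC[N:9]=[N+:4]=[N-:8].Fc1cc(F)cc([C:2]#[CH:1])c1>>CC[n:9]1[n:4][n:8][c:2](-c2cc(F)cc(F)c2)[cH:1]1`: N9-C1 and N8-C2, and the drawing shows no bond breaking outright. N9-N4, N4-N8 and C1-C2 are drawn as multiple bonds on the left and end up as ring bonds on the right. As drawn, from left to right, this step is a 1,3-dipolar cycloaddition of an azide to an alkyne.

Reading the left side: the azide is a chain N9, N4, N8, with N4 in the middle carrying the formal plus charge, N8 at the terminus carrying the formal minus charge, and N9 bearing the ethyl group. In the alkyne, C1 is the terminal carbon with its hydrogen and C2 is joined to the benzene ring, whose two fluorine atoms stand meta to that attachment. On the right, N9, N4, N8, C2 and C1 make up a ring of five atoms, with the ethyl group on N9, the fluorinated ring on C2 and the hydrogen on C1. Walking round it, C1 stands between N9 and C2, and N4 and N8 stand on the other side. The new bonds tie N9 to C1 and N8 to C2, so the ethyl group and the fluorinated ring stand on ring atoms that are not neighbours.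

Conventions for everything below: the level is B3LYP-D3(BJ)/def2-SVP in the gas phase, the energies are given in electronic energy and a barrier is counted from the complex of the two partners, unless something else is named. Also, by bond order is meant the Wiberg bond order in the IAO basis.

What lengths and bond orders do N9-C1 and N8-C2 have at a point on the climb? Once 26% of the stretch of the path in which the bonds change lies behind, the electronic energy at B3LYP-D3(BJ)/def2-SVP in the gas phase has come to 19.4 kcal/mol above the complex of the two partners; N9-C1 measures 2.16 Å (bond order 0.26), N8-C2 measures 2.33 Å (0.21). Where does the transition state lie? The transition state comes at 29% of the stretch of the path in which the bonds change. How far have the forming bonds come there? At the transition state the two forming bonds stand, on average, at 22% of their change in bond order; under 40% counts as early and over 60% as late, so it is early; the per cent of the stretch measures something else, the place on the way. How high is the barrier? The calculation gives a barrier of 19.5 kcal/mol at B3LYP-D3(BJ)/def2-SVP in the gas phase, in electronic energy, above the complex of the two partners. Beside it stands a barrier of 23.0 kcal/mol at ωB97M-V/def2-TZVP//B3LYP-D3(BJ)/def2-SVP in the gas phase, in electronic energy, above the complex of the two partners.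

Along the path the bonds change in one stage. Which lengths and bond orders do N9-C1 and N8-C2 have once the path has passed the transition state? Once 96% of the stretch of the path in which the bonds change lies behind, the electronic energy at B3LYP-D3(BJ)/def2-SVP in the gas phase has come to 51.2 kcal/mol below the complex of the two partners; N9-C1 measures 1.42 Å (bond order 1.20), N8-C2 measures 1.47 Å (1.19).

The path goes on beyond the point at 96% of that stretch: the energy there is still 20.3 kcal/mol above the minimum at the product end of the path. The step comes with a -71.5 kcal/mol reaction energy at B3LYP-D3(BJ)/def2-SVP in the gas phase, in electronic energy, between the minima at the two ends of the path.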